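Take the step as drawn, `C[C:13]1=[CH:6][CH:2]=[C:9](C2OCCO2)[CH2:11][CH2:1]1.Cl[C:4]#[CH:10]>>C[c:13]1[cH:6][cH:2][c:9](C2OCCO2)[cH:11][cH:1]1.Cl[CH:4]=[CH2:10]`: H11-C10 and H1-C4 have to form, and H11-C11 and C1-H1 have to break. Where do the two hydrogens start? They sit on neighbouring carbons, C11 and C1, of the six-membered ring of `C[C:13]1=[CH:6][CH:2]=[C:9](C2OCCO2)[CH2:11][CH2:1]1`. Where do they end? H11 lands on C10, the alkyne carbon that already carries a hydrogen, and H1 lands on C4, the carbon that carries the chlorine. In the ring, C11-C1 gains double-bond character. The triple bond C10-C4 drops to a double bond, and you are left with `Cc1ccc(C2OCCO2)cc1` and `C=CCl`.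

The step drawn here, read from left to right, is a transfer of two hydrogens from a cyclohexadiene to an alkyne, drawn as one step.

Where do the structures come from? The saddle point and the minima on both sides were optimised at B3LYP-D3(BJ)/def2-SVP, and each further level you meet today is a single point on those geometries. So you have two open questions: how high is the barrier, and how far does its number differ from one level to another?

The level is B3LYP-D3(BJ)/def2-SVP in the gas phase, the energies are given in electronic energy and a barrier is counted from the separated molecules, unless something else is named.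

For the two hydrogens to move, you pay a barrier that comes to 20.1 kcal/mol in electronic energy above the separated molecules at B3LYP-D3(BJ)/def2-SVP in the gas phase. Across the whole step you have a reaction energy that comes to -58.0 kcal/mol in electronic energy between the separate, relaxed molecules of the two sides at B3LYP-D3(BJ)/def2-SVP in the gas phase.

Now keep the basis set and take another functional, PBE0-D3(BJ)/def2-SVP. There you meet a barrier that comes to 18.1 kcal/mol in electronic energy above the separated molecules at PBE0-D3(BJ)/def2-SVP//B3LYP-D3(BJ)/def2-SVP in the gas phase. The two sides stand at a reaction energy that comes to -57.9 kcal/mol in electronic energy between the separate, relaxed molecules of the two sides at PBE0-D3(BJ)/def2-SVP//B3LYP-D3(BJ)/def2-SVP in the gas phase. From B3LYP-D3(BJ)/def2-SVP to PBE0-D3(BJ)/def2-SVP//B3LYP-D3(BJ)/def2-SVP the barrier, counted from the separated molecules, falls by 2.0 kcal/mol; both barriers are in electronic energy in the gas phase.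

What about another basis set? Try B3LYP/6-31G(d). The step now has a barrier that comes to 28.8 kcal/mol in electronic energy above the separated molecules at B3LYP/6-31G(d)//B3LYP-D3(BJ)/def2-SVP in the gas phase. Across it you find a reaction energy that comes to -60.2 kcal/mol in electronic energy between the separate, relaxed molecules of the two sides at B3LYP/6-31G(d)//B3LYP-D3(BJ)/def2-SVP in the gas phase. From B3LYP-D3(BJ)/def2-SVP to B3LYP/6-31G(d)//B3LYP-D3(BJ)/def2-SVP the barrier, counted from the separated molecules, rises by 8.7 kcal/mol; both barriers are in electronic energy in the gas phase.

Next comes M06-2X/6-31G(d), with a barrier that comes to 29.1 kcal/mol in electronic energy above the separated molecules at M06-2X/6-31G(d)//B3LYP-D3(BJ)/def2-SVP in the gas phase. Beside that stands a reaction energy that comes to -56.5 kcal/mol in electronic energy between the separate, relaxed molecules of the two sides at M06-2X/6-31G(d)//B3LYP-D3(BJ)/def2-SVP in the gas phase. From B3LYP-D3(BJ)/def2-SVP to M06-2X/6-31G(d)//B3LYP-D3(BJ)/def2-SVP the barrier, counted from the separated molecules, rises by 9.0 kcal/mol; both barriers are in electronic energy in the gas phase.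

Stay with that functional and turn to M06-2X/6-311+G(d,p). Here you read a barrier that comes to 30.0 kcal/mol in electronic energy above the separated molecules at M06-2X/6-311+G(d,p)//B3LYP-D3(BJ)/def2-SVP in the gas phase. The two sides are separated by a reaction energy that comes to -54.8 kcal/mol in electronic energy between the separate, relaxed molecules of the two sides at M06-2X/6-311+G(d,p)//B3LYP-D3(BJ)/def2-SVP in the gas phase. From B3LYP-D3(BJ)/def2-SVP to M06-2X/6-311+G(d,p)//B3LYP-D3(BJ)/def2-SVP the barrier, counted from the separated molecules, rises by 9.9 kcal/mol; both barriers are in electronic energy in the gas phase.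

And the last level, ωB97X-D/6-311+G(d,p)? It brings a barrier that comes to 28.4 kcal/mol in electronic energy above the separated molecules at ωB97X-D/6-311+G(d,p)//B3LYP-D3(BJ)/def2-SVP in the gas phase. With it goes a reaction energy that comes to -56.3 kcal/mol in electronic energy between the separate, relaxed molecules of the two sides at ωB97X-D/6-311+G(d,p)//B3LYP-D3(BJ)/def2-SVP in the gas phase. From B3LYP-D3(BJ)/def2-SVP to ωB97X-D/6-311+G(d,p)//B3LYP-D3(BJ)/def2-SVP the barrier, counted from the separated molecules, rises by 8.3 kcal/mol; both barriers are in electronic energy in the gas phase.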